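`C[C:3](=[O:2])[N:6](C)[SiH2:8]Cc1ccccc1`

Structures first. N6 is an amide nitrogen: it carries a methyl group, the carbonyl carbon C3 and the silicon Si8. C3 carries a methyl group and the carbonyl oxygen O2. Si8 carries two hydrogens and a benzyl group. The reaction as drawn: `C[C:3](=[O:2])[N:6](C)[SiH2:8]Cc1ccccc1>>C/[C:3]([O:2][SiH2:8]Cc1ccccc1)=[N:6]\C`. Si8-O2 forms and Si8-N6 breaks, N6-C3 rises to a double bond, and C3-O2 drops to a single bond.

The step drawn here, read from left to right, is a 1,3-shift of a silyl group from nitrogen to oxygen.

The forecaster pictured silicon bonded to O2 and N6 at once at the saddle point. The forecaster reasoned that the small hydrogens on Si8 would let O2 come close. The methyl groups on C3 and N6 were expected to act mainly as spectators. The benzyl group should do little electronically. The forecaster expected the cost to come from the tight ring at the saddle point and the partial loss of amide conjugation.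

For the far end of the step, the forecaster reasoned that the product would lose amide conjugation and gain a stronger bond at silicon. It reasoned that these two effects would nearly cancel. The silicon-oxygen bond was expected to win slightly, so the step should run modestly downhill.

Now, how high is the climb? The convention for everything below: unless something else is named, barriers are counted from the reactant at its lowest located minimum and given in electronic energy, in the gas phase, at ωB97M-V/def2-TZVP//B3LYP-D3(BJ)/def2-SVP. The calculation gives a 12.5 kcal/mol barrier at ωB97M-V/def2-TZVP//B3LYP-D3(BJ)/def2-SVP in the gas phase, in electronic energy, above the reactant at its lowest located minimum. The blind forecast of 25.0 kcal/mol for the barrier in electronic energy above the reactant at its lowest located minimum at ωB97M-V/def2-TZVP//B3LYP-D3(BJ)/def2-SVP in the gas phase proved 12.5 kcal/mol too high.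

Next, the starting point of the count. One molecule stands on the left of the arrow, so the other zero to check is the end of the path itself. That count yields a 12.5 kcal/mol barrier at ωB97M-V/def2-TZVP//B3LYP-D3(BJ)/def2-SVP in the gas phase, in electronic energy, above the minimum at the reactant end of the path.

Then the level of theory, with the geometries left alone. With the saddle point and the minima on both sides kept as optimised at B3LYP-D3(BJ)/def2-SVP, the barrier in electronic energy above the reactant at its lowest located minimum in the gas phase comes to 14.6 kcal/mol at B3LYP-D3(BJ)/def2-SVP, 13.8 kcal/mol at M06-2X/def2-TZVP, 12.2 kcal/mol at PBE0-D3(BJ)/def2-TZVP, 16.1 kcal/mol at ωB97X-D/6-311+G(d,p) and 12.5 kcal/mol at ωB97M-V/def2-TZVP. Now the shifts against the level that made the geometries. First, from B3LYP-D3(BJ)/def2-SVP to M06-2X/def2-TZVP//B3LYP-D3(BJ)/def2-SVP the barrier, counted from the reactant at its lowest located minimum, moves by 0.8 kcal/mol: the two values count as about the same; both barriers are in electronic energy in the gas phase. Second, from B3LYP-D3(BJ)/def2-SVP to PBE0-D3(BJ)/def2-TZVP//B3LYP-D3(BJ)/def2-SVP the barrier, counted from the reactant at its lowest located minimum, falls by 2.4 kcal/mol; both barriers are in electronic energy in the gas phase. Third, from B3LYP-D3(BJ)/def2-SVP to ωB97X-D/6-311+G(d,p)//B3LYP-D3(BJ)/def2-SVP the barrier, counted from the reactant at its lowest located minimum, rises by 1.5 kcal/mol; both barriers are in electronic energy in the gas phase.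

Last comes where the step leads, the product `C/N=C(\C)O[SiH2]Cc1ccccc1`. The path ends on a reaction energy of 5.7 kcal/mol at ωB97M-V/def2-TZVP//B3LYP-D3(BJ)/def2-SVP in the gas phase, in electronic energy, between the minima at the two ends of the path. The step also shows a reaction energy of 7.3 kcal/mol at B3LYP-D3(BJ)/def2-SVP in the gas phase, in electronic energy, between the minima at the two ends of the path. The calculation adds a reaction energy of 5.7 kcal/mol at ωB97M-V/def2-TZVP//B3LYP-D3(BJ)/def2-SVP in the gas phase, in electronic energy, between the reactant and the product, each at its lowest located minimum. The blind forecast of -3.0 kcal/mol for the reaction energy in electronic energy between the reactant and the product, each at its lowest located minimum at ωB97M-V/def2-TZVP//B3LYP-D3(BJ)/def2-SVP in the gas phase proved 8.7 kcal/mol too low.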